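The bonds to be made and broken stand between the labelled atoms of `[CH:4]#[N+:2][CH2-:5].COC(=O)C1=CC(=O)[CH:3]=[CH:9]C1=O>>COC(=O)C1=CC(=O)[C@@H:3]2[CH2:5][N:2]=[CH:4][C@@H:9]2C1=O`. The step drawn here, read from left to right, is a 1,3-dipolar cycloaddition of a nitrile ylide to an alkene. Two bonds have to be made, C4-C9 and C5-C3, and no bond breaks outright as drawn; C9-C3 drops to a single bond. The nitrile ylide `[CH:4]#[N+:2][CH2-:5]` is the bare parent, with nothing on its carbons but hydrogen. C4 carries one hydrogen and is tied by a triple bond to N2, N2 holds the positive formal charge, and C5 is a methylene end holding the negative formal charge. The partner `COC(=O)C1=CC(=O)[CH:3]=[CH:9]C1=O` is a six-membered quinone ring, with two ketone groups across the ring from each other and a methyl ester group on one ring carbon. The ring has two carbon-carbon double bonds. One carries the ester group and is untouched as drawn; the other, between C3 and C9, is the alkene that reacts. C3 and C9 each carry one hydrogen, and each stands beside a ketone carbon. The ketone beside C9 is joined to the ester-bearing carbon, and the ketone beside C3 is joined to the ring carbon that carries hydrogen. So the two alkene carbons differ, and the drawing puts C4 on C9, the ester's side of the ring, and C5 on C3. New in the product is a five-membered ring of C3, C5, N2, C4 and C9, fused to the six-membered ring along C9-C3. N2 is now a neutral imine nitrogen, double-bonded to C4, which keeps its hydrogen; C5 is a methylene group between C3 and N2; C3 and C9 are stereocentres, each bearing one hydrogen. Electronic energies in the gas phase, barriers from the complex of the two partners; both levels on geometries from B3LYP-D3(BJ)/def2-SVP. Counted from the separated molecules this step's barrier at B3LYP/def2-SVP is 1.4 kcal/mol: the two first bind to a complex 2.5 kcal/mol below them, and it is from that complex that the climb to the saddle point starts; so the barriers here count from it. One caution: in a basis of this size each partner borrows the other's basis functions once the two are close, which lowers the complex and the transition state by a few kcal/mol against the separated molecules (basis-set superposition). At B3LYP/def2-SVP this step's barrier is 3.9 kcal/mol, at B3LYP-D3(BJ)/def2-SVP 3.5 kcal/mol: a move by -0.4 kcal/mol. Over 193 steps of the class, computed alike, that change has a median of -2.3 kcal/mol; its middle eight tenths run from -3.2 kcal/mol to -1.1 kcal/mol: this step lies over the upper end of that span. The barrier at B3LYP/def2-SVP with the class's median added came within 1.2 kcal/mol of the barrier at B3LYP-D3(BJ)/def2-SVP in eight of ten or more of these steps: allow for as much on a next step of the class. This step's own sum, 1.6 kcal/mol, misses its barrier at B3LYP-D3(BJ)/def2-SVP by 1.9 kcal/mol: more than the allowance; taken as it is, the barrier at B3LYP/def2-SVP misses that at B3LYP-D3(BJ)/def2-SVP by 0.4 kcal/mol; this step is one of the 193 steps counted.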